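`C[C:8]1=[CH:4][CH:7]=[CH:3]C1.O=C[C:6](F)=[CH2:9]`

Six atoms make up the ring in which the bonds change at the saddle point: C8, C4, C7 and C3 of the diene `CC1=CC=CC1`, and C6 and C9 of the alkene `C=C(F)C=O`. With labels the step is `C[C:8]1=[CH:4][CH:7]=[CH:3]C1.O=C[C:6](F)=[CH2:9]>>C[C@:8]12C[C@H:3]([CH:7]=[CH:4]1)[C@:6](F)(C=O)[CH2:9]2`. C8 bears the methyl group, and C3 is the other end of the diene unit; C6 bears the fluorine atom and the formyl group, and C9 is the methylene end of the alkene. Two bonds form: C8-C9 closes between the methyl-bearing carbon and the methylene end, and C3-C6 closes between the unsubstituted diene end and the fluorinated carbon. Within the diene, C8-C4 drops to a single bond and C7-C3 drops to a single bond, while C4-C7 rises to a double bond. In the alkene, C9-C6 drops to a single bond. The product `C[C@@]12C=C[C@@H](C1)[C@](F)(C=O)C2` is bicyclic. The transition state located is the endo one, with the alkene partner s-cis.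

The saddle point and the minima on both sides were optimised at B3LYP-D3(BJ)/def2-SVP in the gas phase; each further level enters as a single point on those structures. Two questions are open for this case. What does the change to each of the other levels do to the barrier? And which barrier does each level then assign? As for the convention, barriers are counted from the separated molecules; unless something else is named they are given in electronic energy, in the gas phase, at B3LYP-D3(BJ)/def2-SVP.

The shifts come before the barriers, beginning with the level that keeps the name of the geometry's own method: in electronic energy in the gas phase, the change from B3LYP-D3(BJ)/def2-SVP to B3LYP-D3(BJ)/def2-TZVP//B3LYP-D3(BJ)/def2-SVP raises the barrier, counted from the separated molecules, by 4.0 kcal/mol. For the next level in turn, in electronic energy in the gas phase, the change from B3LYP-D3(BJ)/def2-SVP to M06-2X/6-311+G(d,p)//B3LYP-D3(BJ)/def2-SVP raises the barrier, counted from the separated molecules, by 3.1 kcal/mol. Then, in electronic energy in the gas phase, the change from B3LYP-D3(BJ)/def2-SVP to PBE0-D3(BJ)/def2-TZVP//B3LYP-D3(BJ)/def2-SVP moves the barrier, counted from the separated molecules, by 0.7 kcal/mol, which counts as about the same. Finally, in electronic energy in the gas phase, the change from B3LYP-D3(BJ)/def2-SVP to ωB97X-D/def2-TZVP//B3LYP-D3(BJ)/def2-SVP raises the barrier, counted from the separated molecules, by 8.1 kcal/mol.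

As for the barriers themselves, in the same order of levels, the barrier in electronic energy above the separated molecules in the gas phase, always with the saddle point and the minima on both sides as optimised at B3LYP-D3(BJ)/def2-SVP, comes to 6.6 kcal/mol at B3LYP-D3(BJ)/def2-SVP, 10.6 kcal/mol at B3LYP-D3(BJ)/def2-TZVP, 9.6 kcal/mol at M06-2X/6-311+G(d,p), 7.3 kcal/mol at PBE0-D3(BJ)/def2-TZVP and 14.6 kcal/mol at ωB97X-D/def2-TZVP.

The reaction energies are a separate matter, and what they cover is the same step between the same sets of minima. The optimisation level yields a reaction energy in electronic energy between the separate, relaxed molecules of the two sides at B3LYP-D3(BJ)/def2-SVP in the gas phase that comes to -27.8 kcal/mol. The single points then furnish a reaction energy in electronic energy between the separate, relaxed molecules of the two sides at B3LYP-D3(BJ)/def2-TZVP//B3LYP-D3(BJ)/def2-SVP in the gas phase that comes to -21.4 kcal/mol. Next stands a reaction energy in electronic energy between the separate, relaxed molecules of the two sides at M06-2X/6-311+G(d,p)//B3LYP-D3(BJ)/def2-SVP in the gas phase that comes to -31.7 kcal/mol. The fourth entry is a reaction energy in electronic energy between the separate, relaxed molecules of the two sides at PBE0-D3(BJ)/def2-TZVP//B3LYP-D3(BJ)/def2-SVP in the gas phase that comes to -32.2 kcal/mol. The series closes with a reaction energy in electronic energy between the separate, relaxed molecules of the two sides at ωB97X-D/def2-TZVP//B3LYP-D3(BJ)/def2-SVP in the gas phase that comes to -28.6 kcal/mol.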